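Student: When someone quotes the barrier for this azide adding to the vinyl boronic ester, what number do they mean?

Tutor: Begin with the drawing, `N#CC[N:7]=[N+:3]=[N-:9].COB(OC)[CH:4]=[CH2:1]>>COB(OC)[C@H:4]1[N:9]=[N:3][N:7](CC#N)[CH2:1]1`. In the azide `N#CC[N:7]=[N+:3]=[N-:9]`, N7 carries a cyanomethyl group, N3 is the central nitrogen with the formal positive charge, and N9 is the terminal nitrogen with the formal negative charge. In the alkene `[CH2:1]=[CH:4]B(OC)OC`, C4 bears the boron with its two methoxy groups, and C1 is an unsubstituted methylene end. N7-C1 forms and N9-C4 forms, so the product `COB(OC)[C@@H]1CN(CC#N)N=N1` contains a five-membered ring.

Before any number, here is how a forecaster working from the structures alone argued. The forecaster reasoned that boron tempered by its oxygen neighbours should pull only weakly on the alkene. It reasoned that the cyanomethyl group should act on the azide only weakly too. With neither partner strongly activated, it expected the barrier of an ordinary azide and alkene pair, somewhat reduced by the boron group. For the reaction energy, the forecaster argued that two new sigma bonds should repay well over the pi bonding given up, and that the ring should cost little.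

Now a convention is needed: energies are given in electronic energy at ωB97M-V/def2-TZVP//B3LYP-D3(BJ)/def2-SVP in the gas phase, unless something else is named, and a barrier is counted from the separated molecules. On that footing the saddle point has a barrier of 14.0 kcal/mol in electronic energy above the separated molecules at ωB97M-V/def2-TZVP//B3LYP-D3(BJ)/def2-SVP in the gas phase. About the height of the climb, the blind forecast of 24.0 kcal/mol for the barrier in electronic energy above the separated molecules at ωB97M-V/def2-TZVP//B3LYP-D3(BJ)/def2-SVP in the gas phase came out 10.0 kcal/mol too high. The ring closure itself comes with a -33.7 kcal/mol reaction energy in electronic energy between the separate, relaxed molecules of the two sides at ωB97M-V/def2-TZVP//B3LYP-D3(BJ)/def2-SVP in the gas phase. The blind forecast of -31.0 kcal/mol for the reaction energy in electronic energy between the separate, relaxed molecules of the two sides at ωB97M-V/def2-TZVP//B3LYP-D3(BJ)/def2-SVP in the gas phase came out 2.7 kcal/mol too high.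

The starting point of the count can be moved. The two partners form a complex, and from there the same saddle point has a barrier of 20.5 kcal/mol in electronic energy above the complex of the two partners at ωB97M-V/def2-TZVP//B3LYP-D3(BJ)/def2-SVP in the gas phase.

Next comes the level of theory: keeping the structures of the saddle point and of the minima on both sides as B3LYP-D3(BJ)/def2-SVP gave them, the barrier in electronic energy above the separated molecules in the gas phase is 7.8 kcal/mol at B3LYP-D3(BJ)/def2-SVP, 13.3 kcal/mol at M06-2X/6-311+G(d,p), 13.3 kcal/mol at ωB97X-D/6-311+G(d,p), 15.9 kcal/mol at ωB97X-D/def2-TZVP and 14.0 kcal/mol at ωB97M-V/def2-TZVP.

The medium comes at the end. With one continuum description, going from the gas phase to a conductor-like polarizable continuum model of acetonitrile at B3LYP-D3(BJ)/def2-SVP, in electronic energy, raises the barrier, counted from the separated molecules, by 1.8 kcal/mol. With another description of that solvent, going from the gas phase to the SMD (solvation model based on density) continuum model of acetonitrile at B3LYP-D3(BJ)/def2-SVP, in electronic energy, moves the barrier, counted from the separated molecules, by 0.0 kcal/mol, which counts as about the same. For toluene, going from the gas phase to the SMD (solvation model based on density) continuum model of toluene at B3LYP-D3(BJ)/def2-SVP, in electronic energy, moves the barrier, counted from the separated molecules, by 0.9 kcal/mol, which counts as about the same.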